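Take this reaction, class: `C=[CH:5][CH2:4][C:6](=[O:9])[NH:8]N>>[O:9]=[C:6]=[CH2:4].C=[CH:5][NH:8]N`. The forecaster thought of a vinyl group walking from carbon to nitrogen, with the carbonyl carbon and its methylene neighbour leaving as ketene.

What can you read off the drawing? C4 is bonded to C5 and to C6. C5 is the inner carbon of the vinyl group. C6 carries O9 and is bonded to N8, and N8 carries the second nitrogen. C4-C5 breaks, N8-C6 breaks and N8-C5 forms, while C4-C6 rises to a double bond. The forecaster pictured C5, C4, C6 and N8 as a four-membered ring at the transition state.

How high should the barrier be? The forecaster reasoned that a four-centre shift of this kind would have poor orbital overlap. It argued that two strong single bonds would break while only one new bond would form. It expected products less stable than the reactant, and it expected the step to cost energy. The forecaster concluded that the barrier should sit above that cost, given the cyclic arrangement.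

And the geometry? The forecaster reasoned that an uphill step through such a ring would have a late transition state. That structure should already look like the products. The forecaster expected C4-C5 to be largely gone, and it expected N8-C6 to be stretched as well.

Before we open the calculation, make your own estimate of the barrier and of those two bonds. Keep it in mind as we go through them one at a time.

Now to the calculation. The level is ωB97M-V/def2-TZVP//B3LYP-D3(BJ)/def2-SVP in the gas phase and the energies are given in electronic energy, unless something else is named; a barrier is counted from the minimum at the reactant end of the path. Start with the two ends of the path, where the calculation places a reaction energy in electronic energy between the minima at the two ends of the path at ωB97M-V/def2-TZVP//B3LYP-D3(BJ)/def2-SVP in the gas phase that comes to 34.5 kcal/mol. How high is the climb? The answer is a barrier in electronic energy above the minimum at the reactant end of the path at ωB97M-V/def2-TZVP//B3LYP-D3(BJ)/def2-SVP in the gas phase that comes to 85.5 kcal/mol. The blind forecast of 67.0 kcal/mol for the barrier in electronic energy above the minimum at the reactant end of the path at ωB97M-V/def2-TZVP//B3LYP-D3(BJ)/def2-SVP in the gas phase was 18.5 kcal/mol too low.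

What happens to the carbon-carbon bond? The path takes C4-C5 at 1.51 Å at the reactant end of the path to C4-C5 at 1.97 Å at the transition state. The forecast of 2.15 Å for C4-C5 was 0.18 Å too long.

And the amide bond? It runs from N8-C6 at 1.37 Å at the reactant end of the path to N8-C6 at 1.56 Å at the transition state. The forecast of 1.95 Å for N8-C6 was 0.39 Å too long.

For the new bond the path has N8-C5 at 1.66 Å and N8-C5 at 1.39 Å at the product end of the path. The optimised structure has a single imaginary frequency of 673i cm-1, and the path runs in one stage. What moves in that mode? C4-C5 makes up 63% of the stretching of the three forming and breaking bonds in the imaginary mode, N8-C5 makes up 33% of the stretching of the three forming and breaking bonds in the imaginary mode, and N8-C6 makes up 4% of the stretching of the three forming and breaking bonds in the imaginary mode.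

Now for the electrons. Bond orders are Wiberg bond orders in the IAO basis and charges are IAO charges, at B3LYP-D3(BJ)/def2-SVP. Look at the nitrogen of the new bond, which goes from N8 with a charge of -0.24 e at the reactant end of the path to N8 with a charge of -0.10 e at the transition state. Its carbon partner goes from C5 with a charge of -0.12 e at the reactant end of the path to C5 with a charge of 0.00 e at the transition state.

What do the bonds carry at the top of the climb? The new bond has a bond order of 0.70 for N8-C5. For the two breaking bonds, the bond order of C4-C5 at the transition state, 0.51, is smaller than that of N8-C6, 0.76. The ketene fragment shows a bond order of 1.20 for C4-C6 at the transition state and a bond order of 1.81 for C6-O9.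

How far has each bond come? N8-C5 has made 61% of its change in bond order, C4-C5 has made 50% of its change in bond order, and N8-C6 has made 38% of its change in bond order. Comparing the two bonds at N8, at the transition state, N8-C6 is less advanced than N8-C5. On average the three forming and breaking bonds stand at 49% of their change in bond order at the transition state, and the calculation adds a synchronicity of 0.88 at the transition state. On the look of the structure as a whole, the blind forecast that the transition state would be late does not hold: the transition state is central.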